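Across `N#Cc1ccc([C:8]2=[CH:10][C@@H:7]3[CH:2]=[CH:3][C@H:1]2[CH2:9][CH2:5]3)cc1>>N#Cc1ccc(-[c:8]2[cH:10][cH:7][cH:2][cH:3][cH:1]2)cc1.[CH2:9]=[CH2:5]`, the bonds that have to break are C7-C5 and C1-C9, and the bond that has to be made is the double bond of C9-C5, whose two carbons are already joined by a single bond. The step drawn here, read from left to right, is a retro-Diels-Alder loss of an alkene from a bicyclooctadiene to an arene. The reactant has two bridgehead carbons, C1 and C7, each bearing one hydrogen. Three bridges of two carbons join them: C8 and C10, linked by a double bond; C3 and C2, also linked by a double bond; and the saturated bridge of C9 and C5, two methylene carbons. C8 carries a para-cyanophenyl group, and C10, C3 and C2 each carry one hydrogen. The substituted carbon C8 is bonded directly to the bridgehead C1, while C10 stands between C8 and the bridgehead C7, and the two bridgeheads differ as drawn on that account. With C7-C5 and C1-C9 broken, the saturated bridge leaves as ethene, and C9-C5 rises to a double bond. The arene product is a six-membered ring of C8, C10, C7, C2, C3 and C1, with the para-cyanophenyl group on C8. C7-C10, C7-C2, C8-C1 and C1-C3, drawn single in the reactant, gain double-bond character. C10-C8 and C3-C2, drawn double in the reactant, become bonds of the arene ring. The barriers told here are electronic energies, all at B3LYP-D3(BJ)/def2-SVP; each barrier stands above the reactant at its lowest located minimum; a solvent model enters by single points alone, on the geometries optimised in the gas phase. This step's barrier is 29.3 kcal/mol in the gas phase and 28.8 kcal/mol in a conductor-like polarizable continuum model of acetonitrile: the change of medium shifts the barrier by -0.5 kcal/mol. Across the 158 steps counted in this class, the shifts centre on a median of -0.7 kcal/mol, with eight of ten inside -1.2 kcal/mol to -0.1 kcal/mol; this step belongs to those counted and lies within that span. Should a further step of the class come up, the estimate of the barrier in the conductor-like model of acetonitrile is the value in the gas phase less 0.7 kcal/mol, the margin being 0.6 kcal/mol (so far does the span reach from its median); the margin is as wide as the shift scatters in the class and says nothing of a model's accuracy; more than half of the median shift is margin here (0.6 kcal/mol of 0.7 kcal/mol): the direction carries to a further step, the size much less so. On the present step 29.3 kcal/mol less 0.7 kcal/mol comes out at 28.6 kcal/mol, while the conductor-like model of acetonitrile gives 28.8 kcal/mol; the two lie 0.2 kcal/mol apart, inside the margin; the barrier in the gas phase, left as it is, lies 0.5 kcal/mol from the value computed in the conductor-like model of acetonitrile.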